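The forecaster thought at once of a very costly step. Before retelling that, the drawn structures. The reactant `O=[C:8]1[C@@H]([CH3:6])C[NH:9]1` is a four-membered lactam with a methyl group on the carbon next to the carbonyl. The product `O=[C:8]1[C@H](C[NH2:9])[CH2:6]1` is a three-membered ring ketone with an aminomethyl arm. To get from one to the other, C6-H6 breaks and N9-C8 breaks, while N9-H6 forms and C6-C8 forms. The reacting atoms C6, H6, N9 and C8 form a ring of four atoms at the saddle point.

Now the reasoning from the structures alone. The forecaster reasoned that the hydrogen would leave a plain methyl carbon with nothing to steady a partial charge. It reasoned that the nitrogen would have to give up its conjugation with the carbonyl while taking the hydrogen. The forecaster argued that hydrogen transfers through four centres should be costly, with poor alignment of the hydrogen between carbon and nitrogen. The forecaster judged that the new small ring with its carbonyl carbon would cost more than the lactam ring it replaces, so the energy of the product should lie well above that of the reactant. From this the forecaster concluded that the saddle point should look like the product. It pictured the new carbon-carbon bond as well on its way to closing, and it pictured the hydrogen as closer to nitrogen than to carbon.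

On to the calculation, geometry before energy. The optimised saddle point has C6-C8 at 2.20 Å at the transition state, to be set beside C6-C8 at 1.47 Å at the product end of the path. On this distance, the blind forecast of 2.05 Å for C6-C8 at the transition state is 0.15 Å shorter than the calculated value and counts as a hit. The hydrogen comes next. The same structure shows N9-H6 at 1.10 Å, and the finished amine has N9-H6 at 1.02 Å at the product end of the path. The blind forecast of 1.35 Å for N9-H6 at the transition state is 0.25 Å longer than the calculated value. For the two breaking bonds I note C6-H6 at 1.88 Å and N9-C8 at 1.66 Å.

For the energy a convention is needed: what follows is electronic energy at ωB97M-V/def2-TZVP on geometries from B3LYP-D3(BJ)/def2-SVP in the gas phase wherever nothing else is named, with each barrier counted from the minimum at the reactant end of the path. The climb from the lactam comes out as a barrier in electronic energy above the minimum at the reactant end of the path at ωB97M-V/def2-TZVP//B3LYP-D3(BJ)/def2-SVP in the gas phase that comes to 89.7 kcal/mol. Regarding that height, the blind forecast of 78.0 kcal/mol for the barrier in electronic energy above the minimum at the reactant end of the path at ωB97M-V/def2-TZVP//B3LYP-D3(BJ)/def2-SVP in the gas phase lies 11.7 kcal/mol under the calculated value. The calculation also gives a reaction energy in electronic energy between the minima at the two ends of the path at ωB97M-V/def2-TZVP//B3LYP-D3(BJ)/def2-SVP in the gas phase that comes to 37.0 kcal/mol.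

How far has each bond come at the top? A note on definitions: charges are IAO charges and bond orders are Wiberg bond orders in the IAO basis, at B3LYP-D3(BJ)/def2-SVP. For the hydrogen transfer, C6-H6 stands at 80% of its change in bond order at the transition state, and N9-H6 stands at 71% of its change in bond order. For the ring atoms, N9-C8 stands at 43% of its change in bond order, and C6-C8 stands at 18% of its change in bond order. The methyl carbon carries a charge of -0.38 e on C6 at the reactant end of the path and a charge of -0.66 e on C6 at the transition state. Along the way, along the path C6-H6 and N9-H6 change together, and along the path C6-C8 lags behind C6-H6. Over all four bonds, the four forming and breaking bonds have made 53% of their change in bond order on average at the transition state. Which leaves the place of the saddle point on the path: the blind forecast that the transition state would be late does not hold: the saddle point is central.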